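What is the barrier of this step between an imine and an enamine, and how far is it corrected between the two energies a paper might quote?

Look at the groups on the reacting atoms in `C/[N:4]=[CH:1]/C.C=[CH:5][NH:7]C>>C=[CH:5][N:4](C)[C@H:1](C)[NH:7]C`: C1 carries a methyl group and a hydrogen, N4 a methyl group, C5 a hydrogen and a methylene end, and N7 a hydrogen and a methyl group. Two carbon-nitrogen bonds form, a carbon-nitrogen bond breaks and a carbon-nitrogen double bond becomes a single bond: this pattern the step shares with the other members of its class, steps that start from two molecules, all from a public data set, all recomputed at one level. The sorting looks at the changing bonds and at which of them share an atom, at nothing beyond in the molecules; the members hold up to 10 non-hydrogen atoms.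

The imine `C/[CH:1]=[N:4]/C` holds its carbon-nitrogen double bond between C1 and N4, and the drawing places the methyl groups on C1 and N4 on opposite sides of that double bond. The enamine `C=[CH:5][NH:7]C` has C5 as the inner carbon of its vinyl group, and C5 is bonded to N7, a nitrogen with one hydrogen. Both molecules are neutral as drawn. In this step N7-C1 forms and N7-C5 breaks. C5-N4 forms in the same step, and C1-N4 drops to a single bond. At the saddle point C1, N4, C5 and N7 form a four-membered ring. The product `C=[CH:5][N:4](C)[C@H:1](C)[NH:7]C` has N4 bearing the vinyl group, its methyl group and C1. C1 is a stereocentre, drawn with one configuration, and bears N4, N7, its methyl group and a hydrogen, while N7 now bears C1, its methyl group and its hydrogen.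

In this class two molecules meet at the saddle point; level, geometries and harmonic frequencies: B3LYP-D3(BJ)/def2-SVP; ideal gases, 298.15 K, 1 atm each; barriers count from the separated molecules. The Gibbs free energy of activation is the electronic barrier plus the changes in zero-point energy and thermal enthalpy, plus the entropy term, which is minus the temperature times the change in entropy. This step has an electronic barrier of 59.6 kcal/mol; in free energy it stands at 74.0 kcal/mol: a correction of +14.4 kcal/mol. The entropy term alone comes to +13.9 kcal/mol: at the saddle point two molecules move as one unit, and free motion has turned into vibration. 102 steps of the class are counted: their median correction is +13.9 kcal/mol, and four of five run from +12.0 kcal/mol to +15.1 kcal/mol; this step's correction lies inside that range. To estimate a further step of this class, add 13.9 kcal/mol to its electronic barrier and expect to be within 1.9 kcal/mol, as for at least four in five counted steps. On this step the rule predicts 73.5 kcal/mol, the calculation finds 74.0 kcal/mol, 0.5 kcal/mol away, inside the margin.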